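The question is how far the barrier of the step `CC[C:9](=[O:5])/[CH:8]=[C:6](/C)[O:2][C:4](=O)SC>>CC/[C:9]([O:5][C:4](=O)SC)=[CH:8]/[C:6](C)=[O:2]` differs from level to level when its optimised structures are kept.

The answer starts from the drawing. C9 carries an ethyl group and is doubly bonded to O5. Its neighbour is C8, which bears one hydrogen and is doubly bonded to C6. C6 carries a methyl group and O2, and O2 is bonded to C4. C4 in turn carries a doubly bonded oxygen and a methylthio group. On the right-hand side C4 stands on O5, and O2 is the carbonyl oxygen on C6. So O5-C4 forms and O2-C4 breaks. In the drawing, C6-O2 rises to a double bond and C9-C8 rises to a double bond, while O5-C9 drops to a single bond and C8-C6 drops to a single bond. The step drawn here, read from left to right, is a 1,5-shift of an acyl group between the two oxygens of an enol ester of a 1,3-dicarbonyl compound.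

The saddle point of this step and the minima on both sides were optimised at B3LYP-D3(BJ)/def2-SVP in the gas phase, and every other level is a single point on those structures. What does each of the other levels do to the barrier? And how high is the barrier at each of them? Barriers are counted from the reactant at its lowest located minimum; unless something else is named they are given in electronic energy, in the gas phase, at B3LYP-D3(BJ)/def2-SVP.

The first change keeps the functional and exchanges the basis set, and here going from B3LYP-D3(BJ)/def2-SVP to B3LYP-D3(BJ)/6-31G(d)//B3LYP-D3(BJ)/def2-SVP, in electronic energy in the gas phase, moves the barrier, counted from the reactant at its lowest located minimum, by 0.8 kcal/mol, which counts as about the same. The next two levels share another functional and differ in basis set. With the first of them, going from B3LYP-D3(BJ)/def2-SVP to M06-2X/6-311+G(d,p)//B3LYP-D3(BJ)/def2-SVP, in electronic energy in the gas phase, raises the barrier, counted from the reactant at its lowest located minimum, by 2.9 kcal/mol. With the second, going from B3LYP-D3(BJ)/def2-SVP to M06-2X/def2-TZVP//B3LYP-D3(BJ)/def2-SVP, in electronic energy in the gas phase, raises the barrier, counted from the reactant at its lowest located minimum, by 3.4 kcal/mol. The last level brings a third functional, and going from B3LYP-D3(BJ)/def2-SVP to ωB97X-D/def2-TZVP//B3LYP-D3(BJ)/def2-SVP, in electronic energy in the gas phase, raises the barrier, counted from the reactant at its lowest located minimum, by 2.6 kcal/mol.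

That leaves the barriers themselves. Starting from the level of the optimisation, with the saddle point and the minima on both sides kept as optimised at B3LYP-D3(BJ)/def2-SVP, the barrier in electronic energy above the reactant at its lowest located minimum in the gas phase comes to 18.4 kcal/mol at B3LYP-D3(BJ)/def2-SVP, 17.6 kcal/mol at B3LYP-D3(BJ)/6-31G(d), 21.3 kcal/mol at M06-2X/6-311+G(d,p), 21.8 kcal/mol at M06-2X/def2-TZVP and 21.0 kcal/mol at ωB97X-D/def2-TZVP.

What separates the two sides of the step in energy at each level? For the step as drawn, the calculation puts a 0.6 kcal/mol reaction energy in electronic energy between the separate, relaxed molecules of the two sides at B3LYP-D3(BJ)/def2-SVP in the gas phase. Next in the same sequence comes a 0.4 kcal/mol reaction energy in electronic energy between the separate, relaxed molecules of the two sides at B3LYP-D3(BJ)/6-31G(d)//B3LYP-D3(BJ)/def2-SVP in the gas phase. After it stand a 0.4 kcal/mol reaction energy in electronic energy between the separate, relaxed molecules of the two sides at M06-2X/6-311+G(d,p)//B3LYP-D3(BJ)/def2-SVP in the gas phase and a 0.6 kcal/mol reaction energy in electronic energy between the separate, relaxed molecules of the two sides at M06-2X/def2-TZVP//B3LYP-D3(BJ)/def2-SVP in the gas phase. The sequence closes with a 0.9 kcal/mol reaction energy in electronic energy between the separate, relaxed molecules of the two sides at ωB97X-D/def2-TZVP//B3LYP-D3(BJ)/def2-SVP in the gas phase.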